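For the rearrangement `C1C[CH:2]([CH:3]=[O:4])[CH2:1]1>>C(C[C+:2]=[CH:3][O-:4])[CH3:1]`, how high is the barrier, and how long are C1-H2, C2-H2 and C2-C1 at the transition state? Give the answer in the following convention. The energies at B97-D3/def2-mSVP are electronic energies with zero-point energy in the gas phase, each side as the set optimised it: the energies and the saddle point come from the data set of Grambow, Pattanaik and Green, which checked that the motion of the imaginary mode fits the bonds that change and reports no path followed down from the saddle point. Ours, at B3LYP-D3(BJ)/def2-SVP on the set's geometries, are the bond orders (Wiberg, IAO basis), the IAO charges and any energy named at that level.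

The reactant `[O:4]=[CH:3][CH:2]1CC[CH2:1]1` is a four-membered carbon ring that bears an aldehyde group on C2. C2 also holds H2, and C1 is a ring methylene bonded to C2. In the product `[CH3:1]CC[C+:2]=[CH:3][O-:4]` the ring is open: C1 has become the methyl group of a propyl chain and carries the former H2, while C2 has neither H2 nor C1 and is drawn with a positive formal charge, double-bonded to C3, with a negative formal charge on O4. So C2-C1 breaks, C2-H2 breaks and C1-H2 forms. The three reacting atoms C1, C2 and H2 form a ring of three atoms at the transition state, with the hydrogen shared between two neighbouring carbons whose own bond is opening.

What does that three-membered arrangement look like? The optimised saddle point has lengths of 1.22 Å for C1-H2 and 1.42 Å for C2-H2 and 2.22 Å for C2-C1 at the transition state. For reference, the ring bond is C2-C1 at 1.58 Å in the reactant, and the bond to hydrogen is C2-H2 at 1.10 Å.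

How far has each of the three bonds changed there? In terms of bond order, C1-H2 stands at 62% of its change in bond order at the transition state, C2-H2 stands at 64% of its change in bond order, and C2-C1 stands at 67% of its change in bond order. The evenness of these shares is expressed by a synchronicity of 0.98 at the transition state. On the position of this structure between the two sides: the saddle point is late.

Does the aldehyde group take part? The computed bond orders show C3-C2 with a bond order of 1.31 at the transition state and O4-C3 with a bond order of 1.66.

How high is the climb, and what does the charge-separated product cost? The calculation finds a barrier of 63.1 kcal/mol above the reactant. The step as a whole has a 54.4 kcal/mol reaction energy. For the back reaction there remains a reverse barrier above the product that comes to 8.7 kcal/mol.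

In short: a barrier of 63.1 kcal/mol above the reactant at B97-D3/def2-mSVP; C1-H2 at 1.22 Å and C2-H2 at 1.42 Å and C2-C1 at 2.22 Å at the transition state.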